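The moving part is a carbon-nitrogen bond between a carbonyl carbon and a nitrogen that carries a pair of methyl groups. I find it in two drawings. Here is molecule A: `Cn1nc(C(=O)[C:3](=[O:2])[N:4]([CH3:1])[CH3:5])c2cc(C(=O)N3CCC(Cc4ccc(F)cc4)CC3)c(Cl)cc21`. Here is molecule B: `C[C@]1(c2cc(NC(=O)c3ccc(Cl)cn3)cc(F)c2F)N=C(N)S[C@:8]2([C:10]([N:11]([CH3:6])[CH3:7])=[O:12])[C@H]1[CH2:9]2`. Each shows a turn about the bond from carbon to nitrogen in a tertiary amide. I want my footing before I read any geometry. The origin of both energies and geometries is OrbMol v2, which is a neural network potential.

Now I read the drawings. In molecule A, C3 holds O2 by a double bond, and N4 holds C1 and C5. In molecule B, C10 holds O12 by a double bond, and N11 holds C6 and C7. That much is alike: one carbonyl, one nitrogen, one pair of methyl groups. The difference lies on the remaining bond of the carbonyl carbon. C3 is bonded to a ketone carbon, and that ketone leads to a fused aromatic ring system with a methyl group on one ring nitrogen. C10 is bonded to C8, a ring carbon. C8 also carries a sulfur atom, and it sits in a cyclopropane ring with C9. One neighbour is a carbonyl, the other a saturated ring carbon. The far ends of both molecules hold other groups, a chlorinated ring in each, and I leave them aside for now.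

I start with molecule A. I follow C1 and C5 around the axis. At the outset C1 of molecule A stands on the side of O2, and at the finish C5 does. The drawing makes C1 and C5 of molecule A equivalent: the two ends differ only in how the rest is folded. Now I turn to energy. The zero is the starting minimum, with gas-phase electronic energy. I read off a 17.7 kcal/mol barrier for molecule A. Each barrier comes from one starting conformer only. I do the bookkeeping on the ends. The end minus the start of molecule A comes to 0.0 kcal/mol, and the two count as level. Then I follow the geometry along the path. C3-N4 of molecule A is 1.35 Å at the outset, 1.43 Å at the top and 1.35 Å at the finish. One note on my numbers before I go on. The potential imitates ωB97M-V/def2-TZVPD.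

Now molecule B, with its cyclopropane ring beside the carbonyl. Its methyl groups sit on N11, and I track each by its label. The side of O12 of molecule B is held by C6 at the outset and by C7 at the finish. At the top both groups on N11 of molecule B lean toward O12, one on each face of the carbonyl plane. The torsion O12-C10-N11-C6 of molecule B reads 61° at the top, against about 0° at the outset and about 160° at the finish. The torsion O12-C10-N11-C7 of molecule B is about -170° at the outset, -63° at the top and about -5° at the finish. The climb gives me a saddle point 11.7 kcal/mol above the start for molecule B. End minus start of molecule B comes to 0.4 kcal/mol, and the two count as level. I check the nitrogen and the carbonyl next. At the outset C10-N11 of molecule B is 1.36 Å, at the top 1.44 Å, at the finish 1.36 Å. The angle sum at N11 of molecule B moves from 360° through about 330° at the top to 358°. At the outset C10-O12 of molecule B is 1.22 Å, at the top 1.20 Å, at the finish 1.22 Å. C10-C8 of molecule B moves from 1.52 Å through 1.49 Å at the top to 1.52 Å. The ring carbon C8 needs a look as well. A turn about C10-C8 of molecule B comes with the motion. At the outset the torsion N11-C10-C8-C9 of molecule B is about -85°, at the top -144°, at the finish about 160°.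

I stop and take stock of what I did. A single way over the top was located in each molecule, and others may exist. Now I set the two side by side. Molecule B passes over a barrier 6.0 kcal/mol lower than that of molecule A. I keep one caution in mind. These are different molecules, so a gap in barrier need not come from the axis alone.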